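`N[C:5](O)=[O:9].O=[C:3]=[N:4]O`

As drawn, the reacting carbon C5 of carbamic acid bears an amino group and a hydroxyl group beside its double bond to O9, and the reacting nitrogen N4 of the isocyanate partner bears a hydroxyl group beside its double bond to C3, a carbon that also carries a double bond to a terminal oxygen. The step as a whole is `N[C:5](O)=[O:9].O=[C:3]=[N:4]O>>N[C@:5]1(O)[O:9][C:3](=O)[N:4]1O`. The steps classed with this one are steps that start from two molecules, taken from a public data set and computed anew; they share one pattern of bonds with it: a carbon-nitrogen bond forms, a carbon-oxygen bond forms, a carbon-nitrogen double bond becomes a single bond and a carbon-oxygen double bond becomes a single bond. The class takes in which changing bonds share an atom and leaves out all else in a structure; in size the members go up to 9 non-hydrogen atoms. The double bond between C5 and O9 in the acid and the double bond between N4 and C3 in the isocyanate are the two that react. C5-N4 forms, joining the carbonyl carbon of the acid to the nitrogen of the isocyanate. O9-C3 forms, joining the carbonyl oxygen of the acid to the central carbon of the isocyanate. C5-O9 drops to a single bond, and N4-C3 drops to a single bond. At the saddle point the reacting atoms C5, O9, C3 and N4 form a ring of four atoms, two from each molecule. New in the product is a four-membered ring in which C5 bears the amino group and the hydroxyl group, C3 keeps only its double bond to the exocyclic oxygen, and N4 bears its hydroxyl group. The geometries come from B3LYP-D3(BJ)/def2-SVP; the barriers, electronic energies in the gas phase, count from the separated molecules. This step's barrier reads 21.4 kcal/mol at B3LYP/def2-SVP and 17.5 kcal/mol at B3LYP-D3(BJ)/def2-SVP, a move by -3.9 kcal/mol. Over 88 steps of the class, computed alike, that change has a median of -4.7 kcal/mol; its middle eight tenths run from -5.9 kcal/mol to -3.9 kcal/mol: this step lies at the upper edge of that span. Add the class's median to a barrier at B3LYP/def2-SVP: in eight of ten or more of these steps the sum lay within 1.2 kcal/mol of the barrier at B3LYP-D3(BJ)/def2-SVP; on a next step of the class allow for as much. If nothing is added, this step's barrier at B3LYP/def2-SVP is 3.9 kcal/mol off the one at B3LYP-D3(BJ)/def2-SVP; adding the median gives 16.7 kcal/mol and leaves 0.8 kcal/mol: within the allowance. This step belongs to the 88 steps counted.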